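Look at what sits on the reacting atoms. In `C[CH:8]=[N+:2]=[N-:5]`, C8 carries a methyl group and a hydrogen and is bonded to N2, which carries a formal positive charge and is bonded to the terminal N5, with its formal negative charge. In `CS(=O)(=O)[C:1]#[N:6]`, C1 carries the methylsulfonyl group and is triple-bonded to N6. Here is the whole step as drawn: `C[CH:8]=[N+:2]=[N-:5].CS(=O)(=O)[C:1]#[N:6]>>CS(=O)(=O)[C:1]1=[N:6][N:5]=[N:2][C@@H:8]1C`. As drawn, from left to right, this step is a 1,3-dipolar cycloaddition of a diazo compound to a nitrile.

Which bonds have to form? C8-C1 and N5-N6 are the new bonds, and they close a ring of five atoms: C1, N6, N5, N2 and C8. C8-N2 drops to a single bond, and C1-N6 goes from triple to double.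

How high is the barrier to all this? In which kind of energy, and counted from where? You need a convention for a start. From here on, energies are given in electronic energy at ωB97M-V/def2-TZVP//B3LYP-D3(BJ)/def2-SVP in the gas phase, unless something else is named, and a barrier is counted from the separated molecules. The calculation gives a 2.1 kcal/mol barrier in electronic energy above the separated molecules at ωB97M-V/def2-TZVP//B3LYP-D3(BJ)/def2-SVP in the gas phase.

Now walk through the kinds of energy. What does zero-point energy do to that figure? You get a 3.7 kcal/mol barrier in electronic energy with zero-point energy above the separated molecules at ωB97M-V/def2-TZVP//B3LYP-D3(BJ)/def2-SVP in the gas phase. Pass to enthalpy, and the figure is a 3.0 kcal/mol barrier in enthalpy above the separated molecules at ωB97M-V/def2-TZVP//B3LYP-D3(BJ)/def2-SVP in the gas phase. And free energy? The harmonic treatment yields a 16.5 kcal/mol barrier in free energy (harmonic, 1 atm) above the separated molecules at ωB97M-V/def2-TZVP//B3LYP-D3(BJ)/def2-SVP in the gas phase.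

What about the soft vibrations? The treatment of low modes after Grimme gives each vibration an entropy between that of a harmonic oscillator and that of a free rotor, the closer to the rotor the softer the vibration, while zero-point energy and enthalpy stay harmonic. With that treatment you have a 16.9 kcal/mol barrier in free energy (low modes after Grimme, 1 atm) above the separated molecules at ωB97M-V/def2-TZVP//B3LYP-D3(BJ)/def2-SVP in the gas phase.

Next, change the standard state. The harmonic treatment now yields a 14.6 kcal/mol barrier in free energy (harmonic, 1 M) above the separated molecules at ωB97M-V/def2-TZVP//B3LYP-D3(BJ)/def2-SVP in the gas phase. The low modes after Grimme give a 15.0 kcal/mol barrier in free energy (low modes after Grimme, 1 M) above the separated molecules at ωB97M-V/def2-TZVP//B3LYP-D3(BJ)/def2-SVP in the gas phase.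

Where does the count begin? So far, you have started from the separated molecules. The two partners also form a complex, and from that minimum you have a 6.5 kcal/mol barrier in electronic energy above the complex of the two partners at ωB97M-V/def2-TZVP//B3LYP-D3(BJ)/def2-SVP in the gas phase. In harmonic free energy, with the same standard state as above, that start yields a 9.3 kcal/mol barrier in free energy (harmonic, 1 M) above the complex of the two partners at ωB97M-V/def2-TZVP//B3LYP-D3(BJ)/def2-SVP in the gas phase.

How far apart do the two zeros lie? Counted from the complex of the two partners the barrier in electronic energy at B3LYP-D3(BJ)/def2-SVP in the gas phase is 8.5 kcal/mol higher than counted from the separated molecules. One caution: in a basis of this size each partner borrows the other's basis functions once the two are close, which lowers the complex and the transition state by a few kcal/mol against the separated molecules (basis-set superposition).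

Where does the step lead, then? The ring closure has a reaction energy of -18.5 kcal/mol in electronic energy between the minima at the two ends of the path at B3LYP-D3(BJ)/def2-SVP in the gas phase. The step has a reaction energy of -24.2 kcal/mol in electronic energy between the minima at the two ends of the path at ωB97M-V/def2-TZVP//B3LYP-D3(BJ)/def2-SVP in the gas phase.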